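`O=[N+]([O-])c1ccc(C[C:7]#[CH:2])cc1.C[B:8](C)[Cl:6]`

Bonds to make and break: C2-B8 and C7-Cl6 form, and B8-Cl6 breaks, all in the one drawn change `O=[N+]([O-])c1ccc(C[C:7]#[CH:2])cc1.C[B:8](C)[Cl:6]>>C[B:8](C)/[CH:2]=[C:7](/Cc1ccc([N+](=O)[O-])cc1)[Cl:6]`. Reading the labels for my own later use: C2 is the alkyne carbon that carries the hydrogen, and C7 is the other alkyne carbon, joined to the methylene that links it to the ring with the nitro group. C2-C7 is drawn triple on the left and double on the right. B8 keeps its two methyl groups on both sides of the arrow, so the chlorine is the one thing on boron that changes partner: Cl6 is bonded to B8 on the left and to C7 on the right, while B8 ends up bonded to C2. Two molecules go in and one comes out.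

The step drawn here, read from left to right, is a haloboration of an alkyne, boron and the halogen adding to one side over four centres.

What I want straight here: how high is this step, and what does "the barrier" mean when one saddle point can be quoted as several correct numbers? Which kind of energy is being quoted each time? How far apart do the kinds lie? And where does the step end?

Convention for these notes: energies are given in electronic energy at ωB97M-V/def2-TZVP//B3LYP-D3(BJ)/def2-SVP in the gas phase and a barrier is counted from the separated molecules, unless something else is named. Start with the bare electronic energy, where the step has a barrier of 15.7 kcal/mol in electronic energy above the separated molecules at ωB97M-V/def2-TZVP//B3LYP-D3(BJ)/def2-SVP in the gas phase. The saddle point and the two starting molecules stay the same from here on, and what changes is the kind of energy.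

Zero-point energy is the next kind to place. With it, the step has a barrier of 16.5 kcal/mol in electronic energy with zero-point energy above the separated molecules at ωB97M-V/def2-TZVP//B3LYP-D3(BJ)/def2-SVP in the gas phase. Going from electronic energy to electronic energy with zero-point energy at B3LYP-D3(BJ)/def2-SVP in the gas phase moves the barrier, counted from the separated molecules, by 0.8 kcal/mol: the two values count as about the same.

Then enthalpy, where the calculation arrives at a barrier of 15.8 kcal/mol in enthalpy above the separated molecules at ωB97M-V/def2-TZVP//B3LYP-D3(BJ)/def2-SVP in the gas phase. Going from electronic energy to enthalpy at B3LYP-D3(BJ)/def2-SVP in the gas phase moves the barrier, counted from the separated molecules, by 0.1 kcal/mol: the two values count as about the same.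

Free energy comes next, and with harmonic modes the step has a barrier of 29.5 kcal/mol in free energy (harmonic, 1 atm) above the separated molecules at ωB97M-V/def2-TZVP//B3LYP-D3(BJ)/def2-SVP in the gas phase. Going from electronic energy to free energy (harmonic, 1 atm) at B3LYP-D3(BJ)/def2-SVP in the gas phase raises the barrier, counted from the separated molecules, by 13.8 kcal/mol.

Now the treatment of the low modes. With the low modes after Grimme, the step has a barrier of 30.3 kcal/mol in free energy (low modes after Grimme, 1 atm) above the separated molecules at ωB97M-V/def2-TZVP//B3LYP-D3(BJ)/def2-SVP in the gas phase. Going from electronic energy to free energy (low modes after Grimme, 1 atm) at B3LYP-D3(BJ)/def2-SVP in the gas phase raises the barrier, counted from the separated molecules, by 14.6 kcal/mol.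

Last choice on the list, the standard state. The standard state of a free energy is the reference condition at which each species is counted, a fixed pressure for a gas or a fixed concentration for a solute. On the molar standard state, harmonic modes give a barrier of 27.6 kcal/mol in free energy (harmonic, 1 M) above the separated molecules at ωB97M-V/def2-TZVP//B3LYP-D3(BJ)/def2-SVP in the gas phase. Going from electronic energy to free energy (harmonic, 1 M) at B3LYP-D3(BJ)/def2-SVP in the gas phase raises the barrier, counted from the separated molecules, by 11.9 kcal/mol. The low modes after Grimme on that same molar state give a barrier of 28.5 kcal/mol in free energy (low modes after Grimme, 1 M) above the separated molecules at ωB97M-V/def2-TZVP//B3LYP-D3(BJ)/def2-SVP in the gas phase. Going from electronic energy to free energy (low modes after Grimme, 1 M) at B3LYP-D3(BJ)/def2-SVP in the gas phase raises the barrier, counted from the separated molecules, by 12.8 kcal/mol.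

Now to the end of the step: the product carries boron on C2 and chlorine on C7. The step has a reaction energy of -9.5 kcal/mol in electronic energy between the minima at the two ends of the path at B3LYP-D3(BJ)/def2-SVP in the gas phase. It also has a reaction energy of -7.2 kcal/mol in electronic energy between the minima at the two ends of the path at ωB97M-V/def2-TZVP//B3LYP-D3(BJ)/def2-SVP in the gas phase.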